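Question: what does the step `Clc1ccc([C:11]2=[CH:6][CH2:9][CH:4]=[CH:10][CH2:8]2)cc1>>Clc1ccc(-[c:11]2[cH:6][cH:9][cH:4][cH:10][cH:8]2)cc1.[H][H]` do to its bonds, and how high is its barrier?

The reactant `Clc1ccc([C:11]2=[CH:6][CH2:9][CH:4]=[CH:10][CH2:8]2)cc1` has a six-membered carbon ring with two double bonds, C6-C11 and C10-C4. A chlorophenyl group sits on C11, with the chlorine on the phenyl carbon opposite the point of attachment. C11 is bonded to C6 and to the methylene carbon C8. The second methylene carbon, C9, stands between C6 and C4, and C8 stands between C11 and C10. The ring carries no other substituent: C6, C4 and C10 bear one hydrogen each. Going round the ring from C9 through C6 and C11 reaches C8 in three bonds, and the way through C4 and C10 also takes three, so the two methylene carbons stand opposite each other. Each bears two hydrogens, and one of each pair is named here after its carbon: H9 on C9 and H8 on C8.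

The right-hand side holds `Clc1ccc(-[c:11]2[cH:6][cH:9][cH:4][cH:10][cH:8]2)cc1` and `[H][H]`. Counting atoms, the ring has given up one hydrogen from each methylene carbon, and these two hydrogens are now joined to each other. So H9-C9 and C8-H8 break and H9-H8 forms: two bonds are lost and one new bond appears. C9 and C8 each keep one hydrogen, and the ring is now a benzene ring. Its bonds change in the same step: C9-C6, C9-C4, C11-C8 and C8-C10, drawn single in the reactant, gain double-bond character, while C6-C11 and C10-C4, drawn double, give up double-bond character. None of the bonds that change lies in the chlorophenyl group. What remains to be asked is the height of the barrier for this change.

Energies are electronic, at B3LYP-D3(BJ)/def2-SVP; the barrier is counted from the minimum at the reactant end of the path; each number in a solvent rests on single points at the gas-phase geometries and is set against the gas phase; 0.5 kcal/mol or less counts as about the same. For this step the calculation finds a barrier of 46.0 kcal/mol in the gas phase. Acetonitrile lowers the barrier by 0.3 kcal/mol in the conductor-like model and leaves it unchanged to the tenth of a kcal/mol in SMD: both count as about the same as in the gas phase. Toluene lowers the barrier by 0.2 kcal/mol in the conductor-like model and raises it by 0.1 kcal/mol in SMD: both count as about the same as in the gas phase. In the conductor-like model the barrier comes out about the same in acetonitrile and in toluene: 0.1 kcal/mol apart. By charge is meant the IAO charge. The named atoms are H9 and H8 and the carbons of the ring that gives them up, C8, C4, C6, C9, C10 and C11: at them H9-H8 forms, H9-C9 and C8-H8 break, and the ring bonds between these carbons change their order. At the transition state the named atoms bear 0.35 e less charge, signs aside, than at the reactant end of the path. Take 100 steps computed alike whose named atoms bear over 0.10 e less charge, signs aside, at the transition state: acetonitrile in the conductor-like model lowers the barrier in 31 of them, leaves it about the same in 36 and raises it in 33; this step is among the 36 with about the same barrier; in SMD acetonitrile leaves this step's barrier about the same.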